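I start with what stands on the reacting atoms in the reactant, `CO[C:1](=[CH2:9])[O:6][CH2:3][C:7](c1ccco1)=[CH2:4]`. C1 carries the methoxy group. It also holds a double bond to the methylene end C9 and a single bond to O6. O6 leads on to C3, a methylene. C3 is joined to C7. C7 bears the furan ring and holds a double bond to the methylene end C4. I sort that into two three-atom units: C9, C1, O6 on one side and C3, C7, C4 on the other. Both substituents sit on the central atoms of these units, C1 and C7. The ends C9, C3 and C4 are methylenes, and O6 is bare.

Now I pair the ends. C9 and C4 are both methylene ends of double bonds, so I join them: C9-C4 forms. O6-C3 breaks. I walk round the ring: C9, C1, O6, C3, C7, C4, and back to C9. C1-O6 rises to a double bond. C3-C7 rises to a double bond. C9-C1 drops to a single bond. C7-C4 drops to a single bond. The ester group appears at C1 and O6, and the product is `CO[C:1]([CH2:9][CH2:4][C:7](c1ccco1)=[CH2:3])=[O:6]`.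

Where is the fork, then? The bonds give me none, for both paths make and break the same ones. The fork lies in the name. The reacting atoms form a ring of six atoms at the transition state, and one path goes through a chair, the other through a boat.

What should that shape do? The forecaster pictured the chair as two three-atom fragments stacked offset. The forecaster reasoned that the boat would put C1 and C7 directly over each other. That arrangement should add a torsional penalty along the ring. The forecaster expected that the methoxy group and the furan ring would face each other in the boat at a net cost. The forecaster thought that a substituent on C7 would shrink the margin of the chair. The forecaster expected that the chair path would have the lower barrier, and that the gap would stay clearly above zero. The forecaster guessed a single figure for that gap.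

Now I need energies. What follows is electronic energy at ωB97M-V/def2-TZVP on geometries from B3LYP-D3(BJ)/def2-SVP in the gas phase wherever nothing else is named, with each barrier counted from the reactant at its lowest located minimum. The blind forecast that the chair path would have the lower barrier holds: the barrier in electronic energy above the reactant at its lowest located minimum at ωB97M-V/def2-TZVP//B3LYP-D3(BJ)/def2-SVP in the gas phase on the boat path, 26.5 kcal/mol, is higher than that on the chair path, 24.3 kcal/mol. As to the size of the separation, the blind forecast of 3.5 kcal/mol for the gap by which the chair path would lie below the other, both barriers taken in electronic energy above the reactant at its lowest located minimum at ωB97M-V/def2-TZVP//B3LYP-D3(BJ)/def2-SVP in the gas phase, came out 1.3 kcal/mol too large, which counts as a hit.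

I write the result down plainly. The barrier in electronic energy above the reactant at its lowest located minimum at ωB97M-V/def2-TZVP//B3LYP-D3(BJ)/def2-SVP in the gas phase of the boat path lies 2.2 kcal/mol above that of the chair path. I commit to the verdict: the chair path is favoured over the boat path, of the paths computed.

Next I turn to the two saddle points, and I need a yardstick for bond change. Here bond orders are Wiberg bond orders in the IAO basis, at B3LYP-D3(BJ)/def2-SVP. How far along is each path at its saddle point? The transition state is early in both paths. I then compare the forming bond C9-C4 and the breaking bond O6-C3 across chair and boat. The two paths are about the same in the mean share of their change in bond order that the two forming and breaking bonds have made, the share of its change in bond order that C9-C4 has made, the share of its change in bond order that O6-C3 has made and the synchronicity, all at the transition state.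

Now the far end of each path. Both paths arrive at the same product, drawn above. The reaction energy in electronic energy between the separate, relaxed molecules of the two sides at ωB97M-V/def2-TZVP//B3LYP-D3(BJ)/def2-SVP in the gas phase on the chair path, -37.3 kcal/mol, and that on the boat path, -37.3 kcal/mol, are about the same.

One more look, this time at the barriers on the level behind the geometries. The barrier in electronic energy above the reactant at its lowest located minimum at B3LYP-D3(BJ)/def2-SVP in the gas phase on the chair path, 20.4 kcal/mol, and that on the boat path, 21.4 kcal/mol, are about the same.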